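How far along its path does the saddle point of this step lie, and does the step stand with the others of its class?

Let us begin with the drawing, and with what sits on and next to the reacting atoms: `Br[C:5]#[N+:3][O-:8].CC[C:1](C)=[S:2]>>CC[C@:1]1(C)[O:8][N:3]=[C:5](Br)[S:2]1`. On the left are two molecules. One of them, `Br[C:5]#[N+:3][O-:8]`, is a short chain of four heavy atoms: a bromine atom on C5, C5 joined to N3 by a triple bond, and N3 joined to O8 by a single bond. N3 carries a formal positive charge and O8 a formal negative charge. Bromine is the one substituent on this chain; N3 and O8 bear no further group. The other molecule, `CC[C:1](C)=[S:2]`, holds a thiocarbonyl group, with S2 double-bonded to C1. C1 bears a methyl group and an ethyl group, and S2 bears nothing else.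

As drawn, from left to right, this step is a 1,3-dipolar cycloaddition of a nitrile oxide to a thiocarbonyl group.

Now let us walk across the arrow, atom by atom. In the product, `CC[C@:1]1(C)[O:8][N:3]=[C:5](Br)[S:2]1`, S2 is bonded to C5 and O8 is bonded to C1. So two bonds form: C5-S2 is a new bond, and O8-C1 is a new bond. Nothing is cut off from either molecule, and every atom of both partners is still there on the right. S2-C1 drops to a single bond, and C5-N3 drops to a double bond. O8-N3 is drawn single on both sides of the arrow. The formal charges on N3 and O8 are gone from the product as drawn.

Follow the atoms round: C1 to O8, O8 to N3, N3 to C5, C5 to S2 and S2 back to C1, so a ring closes. The substituents stay where they were. Bromine remains on C5, which now stands between S2 and N3. The methyl and ethyl groups remain on C1, which now carries four different groups and is drawn with one definite configuration. Each new bond thus ends at a carbon bearing a substituent. Between the two drawings lies the saddle point, where the reacting atoms form a ring of five atoms.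

How far a bond has come means the share that it has made of its change in Wiberg bond order between the path's two ends; energies are electronic, at B3LYP-D3(BJ)/def2-SVP, in the gas phase, counted from the complex of the two partners. The barrier comes to 6.3 kcal/mol, the reaction energy to -39.6 kcal/mol. The saddle point in numbers: C5-S2 2.51 Å (bond order 0.23) and O8-C1 2.45 Å (bond order 0.17). At the saddle point the two forming bonds have come 20% of their way on the mean; its class, 64 steps computed alike, has a median of 23%, with eight of ten from 18% to 24%: this step lies inside that span. Of these steps the half with a reaction energy of -35.4 kcal/mol or under has its saddle points at a median of 20%, the other half at 24%: in this class the bonds have come less far at the saddle points of the more downhill steps; this step is of the more downhill half. Over 154 classes computed alike the classes' saddle points lie at a median of 26% in the most downhill third of the classes, by their median reaction energies (-108.0 kcal/mol to -35.0 kcal/mol), of 39% in the middle third and of 51% in the third at the uphill end (-10.0 kcal/mol to +38.3 kcal/mol); this step's class, at -35.4 kcal/mol, stands in the first third; for related steps textbooks know this direction, the more downhill the earlier the saddle point, as the Hammond postulate. A next step of this step's class has 5 points to allow for around the class's median: eight of ten or more of its steps keep within that; less far the more downhill that next step is. For steps of this kind the more reliable ωB97M-V/def2-TZVP puts the reaction energy about 10 kcal/mol lower than B3LYP-D3(BJ)/def2-SVP does, which would make it about -50 kcal/mol for this step. At ωB97M-V/def2-TZVP the median reaction energy for this step's class would be about -45 kcal/mol in place of -35.4 kcal/mol.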